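In the starting structure `C/[CH:5]=[CH:8]/[CH-:3][N+:1]#[C:9]c1ccccc1F` the carbon C9 carries a benzene ring with a fluorine on the position next to the point of attachment, and a triple bond joins C9 to N1. N1 bears the formal positive charge. Its other neighbour, C3, bears one hydrogen and the formal negative charge. C3 is joined to C8, and a double bond joins C8 to C5, which carries the methyl group. The chain therefore runs C9, N1, C3, C8, C5, with the aryl group at one end and the methyl group at the other. The whole step as drawn is `C/[CH:5]=[CH:8]/[CH-:3][N+:1]#[C:9]c1ccccc1F>>C[C@@H:5]1[CH:8]=[CH:3][N:1]=[C:9]1c1ccccc1F`.

The step drawn here, read from left to right, is a 1,5-electrocyclisation of a C-vinyl nitrile ylide.

The product as drawn holds a five-membered ring and no formal charges. C9-C5 is the new bond: it closes that ring and joins the carbon with the aryl group to the carbon with the methyl group. In the same drawing, C3-C8 rises to a double bond and C8-C5 drops to a single bond. A double bond now joins N1 to C9, and C5 has become a stereocentre, with the methyl group and one hydrogen on it.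

The two atoms to watch along the path are C9 and C5. In what comes, energies are given in electronic energy at B3LYP-D3(BJ)/def2-SVP in the gas phase and a barrier is counted from the minimum at the reactant end of the path, unless something else is named, and by bond order is meant the Wiberg bond order in the IAO basis.

How far apart do C9 and C5 stand, and at what energy, near the start of the stretch in which the bonds change? 2% of the way along the stretch of the path in which the bonds change, the electronic energy at B3LYP-D3(BJ)/def2-SVP in the gas phase lies 9.1 kcal/mol above the minimum at the reactant end of the path; C9-C5 measures 2.76 Å (bond order 0.13).

Where does the transition state lie? The transition state comes at 32% of the stretch of the path in which the bonds change.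

What separates C9 from C5 at that point? 32% of the way along the stretch of the path in which the bonds change, the electronic energy at B3LYP-D3(BJ)/def2-SVP in the gas phase lies 11.4 kcal/mol above the minimum at the reactant end of the path; C9-C5 measures 2.46 Å (bond order 0.29).

How high is the barrier of this step? The step has a barrier of 11.4 kcal/mol above the minimum at the reactant end of the path, in electronic energy at B3LYP-D3(BJ)/def2-SVP in the gas phase. Beside it stands a barrier of 9.4 kcal/mol above the minimum at the reactant end of the path, in electronic energy at ωB97M-V/def2-TZVP//B3LYP-D3(BJ)/def2-SVP in the gas phase.

How far has the bond change come at the transition state? Judged by how far the bond change has come at the transition state, 23% (under 40% early, over 60% late), the transition state is early; the per cent of the stretch says where it lies on the way, which is another measure.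

At what point of the stretch is the new bond between C9 and C5 half changed? C9-C5 is half changed at 52% of the stretch of the path in which the bonds change. The path runs in one stage.

What do C9 and C5 look like near the close of the stretch, with the ring drawn in the product in view? 98% of the way along the stretch of the path in which the bonds change, the electronic energy at B3LYP-D3(BJ)/def2-SVP in the gas phase lies 19.1 kcal/mol below the minimum at the reactant end of the path; C9-C5 measures 1.66 Å (bond order 0.94).

At 98% of that stretch the path is not yet at its end: the energy there lies 21.6 kcal/mol above the minimum at the product end of the path. The step has a reaction energy of -40.7 kcal/mol between the minima at the two ends of the path, in electronic energy at B3LYP-D3(BJ)/def2-SVP in the gas phase. With the geometries unchanged, a better level, ωB97M-V/def2-TZVP, gives this step a reaction energy of -49.3 kcal/mol.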